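Let us begin with the groups around the reacting atoms in `CC(=O)c1ccc([C@H:1]2[CH2:4][C:7](=O)[O:5]2)cc1>>CC(=O)c1ccc([CH:1]=[CH2:4])cc1.O=[C:7]=[O:5]`: you see a benzene ring with an acetyl group on one carbon and C1 on the opposite carbon.

As drawn, from left to right, this step is a loss of carbon dioxide from a beta-lactone ([2+2] cycloreversion to an alkene).

So what sits where on the left? C1 bears that benzene ring, one hydrogen, C4 and O5, and it is drawn as a stereocentre. C4 is a methylene carbon with two hydrogens, bonded to C1 and to C7. C7 is a carbonyl carbon: it has a double bond to an oxygen that carries no label, and single bonds to C4 and O5. O5 is the ring oxygen, bonded to C7 and to C1. Now count the ring: C1, C4, C7 and O5, four atoms. And the acetyl group? It carries no label, and none of its bonds changes.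

Which bonds change, then? Two bonds break: C4-C7 and C1-O5. Those are opposite sides of the ring, so the ring opens in two places and two fragments part. One fragment holds C1, C4 and the benzene ring with its acetyl group. The other holds C7, O5 and the unlabelled oxygen. What happens within each fragment? In the first, C4-C1 rises to a double bond. In the second, O5-C7 rises to a double bond. No bond to hydrogen changes.

What is new on the right? The benzene ring now bears a vinyl group, where C1 has the ring and one hydrogen and C4 is a terminal carbon with two hydrogens. Beside it stands a free molecule of carbon dioxide, with C7 doubly bonded to both oxygens.

B3LYP-D3(BJ)/def2-SVP for energies, geometries and harmonic frequencies alike, an ideal gas at 298.15 K and 1 atm; in this class one molecule passes through the saddle point, and barriers count from the reactant at its lowest located minimum.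

A Gibbs free energy of activation adds to the electronic barrier the changes in zero-point energy, thermal enthalpy and, times minus the temperature, entropy.

The barrier goes from 33.3 kcal/mol in electronic energy to 30.3 kcal/mol in free energy: by -3.0 kcal/mol.

By itself the entropy term is -0.8 kcal/mol: on one molecule's way to the saddle point, translation and nearly all rotation stay as they were.

170 reactions of the class are counted: their median correction is -2.9 kcal/mol, and four of five run from -3.4 kcal/mol to -2.3 kcal/mol; here it lies inside that range.

Taking 2.9 kcal/mol off the electronic barrier of each of these reactions gave the one in free energy to within 0.6 kcal/mol in at least four cases in five: the margin to keep.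

Here: 33.3 kcal/mol less 2.9 kcal/mol leaves 30.4 kcal/mol, against 30.3 kcal/mol computed: 0.1 kcal/mol apart, inside the margin. With the geometries unchanged, a better level, ωB97M-V/def2-TZVP, gives this step an electronic barrier of 40.3 kcal/mol.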